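Here is our step on the board: `O=C[C:7]([CH:6]=[CH2:2])=[CH2:3].Clc1ccccc1[CH:5]=[O:4]>>O=C[C:7]1=[CH:6][CH2:2][C@@H:5](c2ccccc2Cl)[O:4][CH2:3]1`. Let us read the left partner before anything else. C7 carries the formyl group, and it is also bonded to the methylene end C3 and to C6, the inner carbon of a vinyl group that ends in C2. On the right partner, C5 is the aldehyde carbon. It is double-bonded to O4 and carries an aryl ring with chlorine on the ring carbon next to the point of attachment.

As drawn, from left to right, this step is a hetero-Diels-Alder reaction of a diene with a heterodienophile.

Two bonds form: C2-C5 and C3-O4. C6-C7 rises to a double bond. C2-C6 and C7-C3 each drop to a single bond, and C5-O4 drops to a single bond. The product is a ring of six atoms, with O4 in the ring and the formyl group still on C7. In the calculation, the transition state is endo, and its reacting atoms form a ring of six atoms.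

So there is one saddle point between these structures. How high is it? And what exactly do we mean when we say "the barrier"? Let us fix our terms before we quote anything.

The setting, unless another is named: electronic energy, ωB97M-V/def2-TZVP//B3LYP-D3(BJ)/def2-SVP, the gas phase, with a barrier measured from the separated molecules.

We start from the bare electronic energy, where the calculation gives a 19.0 kcal/mol barrier above the separated molecules, in electronic energy at ωB97M-V/def2-TZVP//B3LYP-D3(BJ)/def2-SVP in the gas phase.

Now for the vibrations. Zero-point energy is the vibrational energy that a molecule retains even in its lowest vibrational state. With that term included, we have a 20.7 kcal/mol barrier above the separated molecules, in electronic energy with zero-point energy at ωB97M-V/def2-TZVP//B3LYP-D3(BJ)/def2-SVP in the gas phase. On the shift itself, going from electronic energy to electronic energy with zero-point energy at B3LYP-D3(BJ)/def2-SVP in the gas phase raises the barrier, counted from the separated molecules, by 1.7 kcal/mol.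

What do we get for enthalpy? The computed value is a 19.9 kcal/mol barrier above the separated molecules, in enthalpy at ωB97M-V/def2-TZVP//B3LYP-D3(BJ)/def2-SVP in the gas phase. Going from electronic energy to enthalpy at B3LYP-D3(BJ)/def2-SVP in the gas phase moves the barrier, counted from the separated molecules, by 0.9 kcal/mol: the two values count as about the same.

Now we turn to free energy, where the saddle point carries a 34.3 kcal/mol barrier above the separated molecules, in free energy (harmonic, 1 atm) at ωB97M-V/def2-TZVP//B3LYP-D3(BJ)/def2-SVP in the gas phase. Alongside it, going from electronic energy to free energy (harmonic, 1 atm) at B3LYP-D3(BJ)/def2-SVP in the gas phase raises the barrier, counted from the separated molecules, by 15.3 kcal/mol.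

What happens when we change the treatment of the low modes? We arrive at a 35.2 kcal/mol barrier above the separated molecules, in free energy (low modes after Grimme, 1 atm) at ωB97M-V/def2-TZVP//B3LYP-D3(BJ)/def2-SVP in the gas phase. Here, going from electronic energy to free energy (low modes after Grimme, 1 atm) at B3LYP-D3(BJ)/def2-SVP in the gas phase raises the barrier, counted from the separated molecules, by 16.2 kcal/mol.

That leaves the standard state, which we take for each treatment of the modes. The harmonic treatment gives a 32.4 kcal/mol barrier above the separated molecules, in free energy (harmonic, 1 M) at ωB97M-V/def2-TZVP//B3LYP-D3(BJ)/def2-SVP in the gas phase. As for the shift, going from electronic energy to free energy (harmonic, 1 M) at B3LYP-D3(BJ)/def2-SVP in the gas phase raises the barrier, counted from the separated molecules, by 13.4 kcal/mol. The treatment after Grimme gives a 33.3 kcal/mol barrier above the separated molecules, in free energy (low modes after Grimme, 1 M) at ωB97M-V/def2-TZVP//B3LYP-D3(BJ)/def2-SVP in the gas phase. Its shift reads the same way: going from electronic energy to free energy (low modes after Grimme, 1 M) at B3LYP-D3(BJ)/def2-SVP in the gas phase raises the barrier, counted from the separated molecules, by 14.3 kcal/mol.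

Where does the step lead once the ring is closed?

The step has a reaction energy that comes to -12.0 kcal/mol between the minima at the two ends of the path, in electronic energy at B3LYP-D3(BJ)/def2-SVP in the gas phase.

The calculation also yields a reaction energy that comes to -15.0 kcal/mol between the minima at the two ends of the path, in electronic energy at ωB97M-V/def2-TZVP//B3LYP-D3(BJ)/def2-SVP in the gas phase.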